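What does a bromofuran make with a thiophene aldehyde, and which bonds change between the two sides?

Start from the drawing, `Br[c:8]1o[cH:9][cH:3][cH:7]1.c1csc([CH:5]=[O:2])c1>>Br[C@:8]12O[C@H:9]([CH:3]=[CH:7]1)[O:2][C@H:5]2c1cccs1`: on the left, bromine sits on C8 of the furan, next to the ring oxygen, and C9, the other carbon beside that oxygen, carries a hydrogen; in the aldehyde, C5 carries a hydrogen and the thiophene ring, and O2 is the carbonyl oxygen. As drawn, from left to right, this step is a hetero-Diels-Alder reaction of a diene with a heterodienophile.

The diene is the carbon chain of the furan, from C8 through C7 and C3 to C9, and the heterodienophile is the C5-O2 double bond. On the product side two bonds are new: C8-C5 forms between the bromine-bearing carbon and the carbonyl carbon, and C9-O2 forms between the hydrogen-bearing furan carbon and the carbonyl oxygen. No link between two atoms is gone as drawn; C5-O2 drops to a single bond, C8-C7 and C3-C9 drop to single bonds, and C7-C3 rises to a double bond. The product `Br[C@:8]12[CH:7]=[CH:3][C@H:9]([O:2][C@H:5]1c1cccs1)O2` is a bridged bicycle with C8 and C9 as bridgeheads, linked by the furan oxygen, by C7 and C3, and by C5 and O2.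

Reaction energies are differences between the separate, relaxed molecules of the two sides; all energies are electronic energies in the gas phase; both levels are run on one set of geometries, from B3LYP-D3(BJ)/def2-SVP. The reaction energy of this step is 18.2 kcal/mol at B3LYP/def2-SVP, 8.9 kcal/mol at B3LYP-D3(BJ)/def2-SVP, a shift of -9.3 kcal/mol. Over 648 counted steps of this class, the same change of level shifts the reaction energy by -6.7 kcal/mol in the median, by -8.3 kcal/mol to -5.1 kcal/mol in eight of ten; among those counted, this step lies under that span. On a further step of the class, its reaction energy at B3LYP/def2-SVP less 6.7 kcal/mol stands for the one at B3LYP-D3(BJ)/def2-SVP, with a margin of 1.6 kcal/mol, that span's farthest reach from its median; the margin is on the shift between the two levels alone, not on how accurate either level is. On this step: 18.2 kcal/mol less 6.7 kcal/mol gives 11.5 kcal/mol, where B3LYP-D3(BJ)/def2-SVP gives 8.9 kcal/mol; the difference, 2.6 kcal/mol, is outside the margin.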